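The question is what barrier and what transition state belong to the step `CO[Si](OC)(OC)[C:5]([O:8][CH2:3][CH:6]=[CH2:7])=[CH2:9]>>CO[Si](OC)(OC)[C:5](=[O:8])[CH2:9][CH2:7][CH:6]=[CH2:3]`.

The forecaster could see the structures, the bonds that change, the level and the medium; it could see no number of the calculation. On the left, C5 carries the trimethoxysilyl group, is joined to O8 and has a double bond to the methylene end C9. O8 is joined to C3, C3 is joined to C6, and C6 has a double bond to C7. The bond C9-C7 forms and O8-C3 breaks. C5-O8 rises to a double bond, C9-C5 drops to a single bond, C3-C6 rises to a double bond and C6-C7 drops to a single bond. As drawn, from left to right, this step is a Claisen-type [3,3]-sigmatropic rearrangement of an allyl vinyl or allyl aryl ether, sulfide or amine. The transition state in question is the boat: its six ring atoms lie roughly as in the boat form of cyclohexane.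

The forecaster reasoned that no charges or radicals would need to develop strongly in the cyclic array. It expected the barrier of an ordinary pericyclic rearrangement. The forecaster argued that the boat would bring the two allylic fragments into an eclipsed relation and would cost energy against a chair. The silyl group should mildly help the developing carbonyl on C5 and should bring the barrier down a little. The boat penalty should push it back up. The forecaster expected O8-C3 to be stretched and C9-C7 to be somewhat longer than O8-C3 at the saddle point. The forecaster assumed a like share of bond order transferred in both bonds, and it concluded that the transition state would be central.

The optimised saddle point has a single imaginary frequency of 421i cm-1. C9-C7 makes up 50% of the stretching of the two forming and breaking bonds in the imaginary mode, and O8-C3 makes up 50% of the stretching of the two forming and breaking bonds in the imaginary mode. The bond being made stands with C9-C7 at 2.39 Å at the transition state, and the forecast of 2.28 Å for C9-C7 turned out 0.11 Å too short, which counts as a hit. It ends with C9-C7 at 1.53 Å at the product end of the path. The bond being broken opens with O8-C3 at 1.42 Å at the reactant end of the path. At the saddle point it has O8-C3 at 2.00 Å at the transition state: the forecast of 1.97 Å for O8-C3 turned out 0.03 Å too short, which counts as a hit.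

How far have the two bonds come? Charges are IAO charges and bond orders are Wiberg bond orders in the IAO basis, at B3LYP-D3(BJ)/def2-SVP. The saddle point carries a bond order of 0.30 for C9-C7 at the transition state and a bond order of 0.38 for O8-C3. On the side of C5 come a bond order of 1.37 for C5-O8 and a bond order of 1.50 for C9-C5. On the side of C6 come a bond order of 1.43 for C3-C6 and a bond order of 1.53 for C6-C7. C9-C7 has made 30% of its change in bond order, and O8-C3 has made 60% of its change in bond order. The forecaster had assumed a like share in both bonds, but the two shares lie further apart than that. The two forming and breaking bonds have made 45% of their change in bond order on average, with a synchronicity of 0.66 at the transition state. At the transition state, C9-C7 is less advanced than O8-C3. The blind forecast that the transition state would be central holds: the saddle point is central. The path runs in one stage, and along the path O8-C3 changes before C9-C7.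

What remains is the energy. The level is PBE0-D3(BJ)/def2-TZVP//B3LYP-D3(BJ)/def2-SVP in the gas phase, the energies are given in free energy (harmonic, 1 atm) and a barrier is counted from the reactant at its lowest located minimum, unless something else is named. Between the two ends of the step stands a reaction energy of -14.2 kcal/mol at PBE0-D3(BJ)/def2-TZVP//B3LYP-D3(BJ)/def2-SVP in the gas phase, in free energy (harmonic, 1 atm), between the reactant and the product, each at its lowest located minimum. Next comes the surrounding medium. At B3LYP-D3(BJ)/def2-SVP, in electronic energy, the SMD (solvation model based on density) continuum model of acetonitrile in place of the gas phase moves the barrier, counted from the reactant at its lowest located minimum, by 0.8 kcal/mol: the two values count as about the same. At B3LYP-D3(BJ)/def2-SVP, in electronic energy, the SMD (solvation model based on density) continuum model of toluene in place of the gas phase moves the barrier, counted from the reactant at its lowest located minimum, by 0.6 kcal/mol: the two values count as about the same. For the climb itself, on the geometries optimised at B3LYP-D3(BJ)/def2-SVP, the saddle point's and those of the minima on both sides, the barrier in free energy (harmonic, 1 atm) above the reactant at its lowest located minimum in the gas phase comes to 31.5 kcal/mol at B3LYP-D3(BJ)/def2-SVP, 40.0 kcal/mol at M06-2X/def2-TZVP, 39.1 kcal/mol at ωB97X-D/def2-SVP, 38.2 kcal/mol at ωB97X-D/def2-TZVP and 34.3 kcal/mol at PBE0-D3(BJ)/def2-TZVP. The blind forecast of 33.5 kcal/mol for the barrier in free energy (harmonic, 1 atm) above the reactant at its lowest located minimum at PBE0-D3(BJ)/def2-TZVP//B3LYP-D3(BJ)/def2-SVP in the gas phase turned out 0.8 kcal/mol too low, which counts as a hit.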